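Seeing `C[N:5]([N:7]=O)[C:9]([NH2:2])=O`, the forecaster thought of a nitroso group handed from one urea nitrogen to the other. The drawn structures say what has to happen. N7, the nitroso nitrogen, sits on the methylated nitrogen N5, and the carbonyl carbon C9 links N5 to the terminal amino nitrogen N2. In the products `C[N:5]=[C:9]=O` and `[NH2:2][N:7]=O`, N7 is attached to N2. The bond N5-N7 breaks, N2-N7 forms, and C9-N2 breaks. The four atoms N5, C9, N2 and N7 close a ring of four at the transition state.

How high would the barrier be? The forecaster reasoned that a four-center shift is orbitally awkward and should keep the barrier high. It reasoned further that the bond from N5 to the nitroso group should cost little to stretch, since the lone pair on that nitrogen would be shared between the carbonyl and the nitroso group. The forecaster pictured N7 as the electrophilic partner, and it thought that the lone pair on N2 would be poised to attack it. The forecaster concluded that these features should soften the barrier.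

Where on the path would the saddle point lie, and what would the bonds look like there? The forecaster expected the nitroso transfer to run in front of the release of the isocyanate. It expected the contact between N2 and N7 to be only partly made at that point, so the guessed distance was that of a bond still in the making. The forecaster thought that N2 would become a poor partner for C9 once it binds N7, and it expected their bond to be stretched but still partly intact. The forecaster judged that the geometry would sit in the middle of the path.

Now the geometry from the calculation. The bonds that break start from N5-N7 measuring 1.34 Å at the reactant end of the path and C9-N2 measuring 1.35 Å. The saddle point shows lengths of 1.60 Å for N2-N7 and 1.74 Å for C9-N2 and 2.39 Å for N5-N7 at the transition state. The new bond ends with N2-N7 measuring 1.31 Å at the product end of the path.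

How far has each bond changed at that point? A word on the terms: by bond order is meant the Wiberg bond order in the IAO basis, by charge the IAO charge, at B3LYP-D3(BJ)/def2-SVP. The calculation gives a bond order of 0.13 for N5-N7 at the transition state and a bond order of 0.83 for N2-N7. For the bond to the carbonyl carbon, the bond order of C9-N2 at the transition state, 0.54, is larger than that of N5-N7, 0.13. In terms of progress, N5-N7 has made 90% of its change in bond order at the transition state, while N2-N7 has made 61% of its change in bond order and C9-N2 has made 57% of its change in bond order. As for the sequence, N5-N7 is further along than N2-N7 at the transition state, and at the transition state, N2-N7 and C9-N2 are about equally far along. The calculation also gives a bond order of 1.60 for N5-C9 at the transition state. For the whole set, on average the three forming and breaking bonds stand at 69% of their change in bond order.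

Where does the charge go? For the nitrogen that gives up the nitroso group the calculation gives a charge of -0.07 e on N5 at the reactant end of the path and a charge of -0.42 e on N5 at the transition state. For the nitrogen that receives it the values are a charge of -0.49 e on N2 at the reactant end of the path and a charge of -0.31 e on N2 at the transition state.

What does the climb cost? On the convention for the energies, barriers are counted from the minimum at the reactant end of the path; unless something else is named they are given in electronic energy, in the gas phase, at M06-2X/def2-TZVP//B3LYP-D3(BJ)/def2-SVP. The calculation gives a 56.3 kcal/mol barrier in electronic energy above the minimum at the reactant end of the path at M06-2X/def2-TZVP//B3LYP-D3(BJ)/def2-SVP in the gas phase. From end to end it gives a reaction energy of 15.3 kcal/mol in electronic energy between the minima at the two ends of the path at M06-2X/def2-TZVP//B3LYP-D3(BJ)/def2-SVP in the gas phase.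

The verdicts come guess by guess. On the height: the blind forecast of 42.0 kcal/mol for the barrier in electronic energy above the minimum at the reactant end of the path at M06-2X/def2-TZVP//B3LYP-D3(BJ)/def2-SVP in the gas phase came out 14.3 kcal/mol too low. On the place of the saddle point: the blind forecast that the transition state would be central does not hold: the saddle point is late. On the bond being made: the blind forecast of 1.95 Å for N2-N7 at the transition state came out 0.35 Å too long. On the bond to the carbonyl carbon: the forecast of 1.85 Å for C9-N2 came out 0.11 Å too long, which counts as a hit.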